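How far apart do two kinds of calculation put the barrier of the step below, and what is to be allowed for on a next step of its class? In `C[C:4](C)=[N:7]/[C:9](N)=[CH:1]/C>>C[C:4]1(C)[N:7]2[C:9]1(N)[CH:1]2C` the reactant carries two methyl groups on C4, an amino group on C9, and one methyl group and one hydrogen on C1. This step is classed by the bonds that change in it: a carbon-carbon bond forms, a carbon-nitrogen bond forms, a carbon-carbon double bond becomes a single bond and a carbon-nitrogen double bond becomes a single bond; the other members are steps that start from one molecule, taken from a public data set and computed anew, that share this pattern. The class takes in which changing bonds share an atom and leaves out all else in a structure; in size the members go up to 9 non-hydrogen atoms. The reactant is an open chain of four reacting atoms in the order C4, N7, C9, C1, with a double bond at each end and a single bond between N7 and C9. C9 carries both N7 and the amino nitrogen, two nitrogens on one alkene carbon. C4 bears no hydrogen. C9-C4 forms across N7, and C1-N7 forms across C9. C9-C1 drops to a single bond, and C4-N7 drops to a single bond. At the saddle point the reacting atoms form a ring of four atoms. The product has two three-membered rings, one of C4, N7 and C9 and one of C1, N7 and C9, which share the bond between N7 and C9. N7 is now bonded to three carbons, C9 to three ring atoms and the amino nitrogen, and C4 and C1 each to both N7 and C9. Counted from the minimum at the reactant end of the path: electronic energies, gas phase, geometries from B3LYP-D3(BJ)/def2-SVP throughout. From B3LYP-D3(BJ)/def2-SVP to ωB97M-V/def2-TZVP this step's barrier goes from 69.6 kcal/mol to 68.6 kcal/mol: by -1.0 kcal/mol. Among the 91 steps of its class computed alike the median move is -2.8 kcal/mol; between -6.6 kcal/mol and +1.3 kcal/mol lie eight of ten: this step lies inside that span. The class's median move, -2.8 kcal/mol, is smaller than the allowance, so it is the allowance that counts; what carries over to a next step computed alike is the barrier at B3LYP-D3(BJ)/def2-SVP plus the class's median, with an allowance of 4.1 kcal/mol, as an estimate of the barrier at ωB97M-V/def2-TZVP: eight of ten or more of the counted steps lay inside. 1.0 kcal/mol is this step's miss with nothing added, 1.8 kcal/mol its miss with the median added (69.6 kcal/mol gives 66.8 kcal/mol, against 68.6 kcal/mol at ωB97M-V/def2-TZVP); the second is within the allowance; here the barrier at B3LYP-D3(BJ)/def2-SVP taken as it is lies nearer than the sum. The 91 steps counted include this step.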